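Exam question: follow the reaction `C[C:2]#[N+:8][O-:6].C[N:7]=[C:9]=O>>C[c:2]1[n:8][o:6][c:9](=O)[n:7]1C` along its path from the two reactants to the ring, and state where its transition state lies and how high it stands.

Answer: the path starts at the reactant end with two separate molecules. The first is `C[C:2]#[N+:8][O-:6]`. A methyl group stands on C2, C2 is joined by a triple bond to N8, and N8 is joined to O6. N8 carries the formal positive charge and O6 the formal negative charge. The second molecule is `C[N:7]=[C:9]=O`. A methyl group stands on N7, N7 is joined by a double bond to C9, and C9 also holds a doubly bonded oxygen atom. That oxygen atom is still doubly bonded to C9 in the product, `Cc1noc(=O)n1C`.

The step drawn here, read from left to right, is a 1,3-dipolar cycloaddition of a nitrile oxide to an isocyanate.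

Reading the two sides of the reaction, two bonds form: C2 joins N7, and O6 joins C9. C2-N7 and O6-C9 are the new bonds, and they close a ring of five atoms: C2, N8, O6, C9 and N7. N7-C9 drops to a single bond, and C2-N8 drops from a triple to a double bond. In the product N7 holds three bonds to carbon: to its methyl group, to C2 and to C9.

Two conventions are needed to follow these changes along the path. By bond order is meant the Wiberg bond order in the IAO basis, by charge the IAO charge. The level is B3LYP-D3(BJ)/def2-SVP in the gas phase and the energies are given in electronic energy, unless something else is named; a barrier is counted from the complex of the two partners.

On the climb the pairs of atoms to look at are C2 with N7 and O6 with C9. 25% into the stretch of the path in which the bonds change, the electronic energy at B3LYP-D3(BJ)/def2-SVP in the gas phase stands at 27.4 kcal/mol above the complex of the two partners; C2-N7 is 2.18 Å long (bond order 0.21), O6-C9 is 2.19 Å long (0.20).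

Where does the transition state lie? The transition state lies at 29% of the stretch of the path in which the bonds change.

How high does it stand? The calculation finds a barrier in electronic energy above the complex of the two partners at B3LYP-D3(BJ)/def2-SVP in the gas phase that comes to 27.6 kcal/mol. Beside it stands a barrier in electronic energy above the complex of the two partners at ωB97M-V/def2-TZVP//B3LYP-D3(BJ)/def2-SVP in the gas phase that comes to 27.3 kcal/mol.

Is this transition state early or late by its bond changes? Judged by how far the bond changes have come at the transition state, 22% on average (under 40% early, over 60% late), the transition state is early; the per cent of the stretch says where it lies on the way, which is another measure.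

The path runs in one stage.

Beyond the saddle point the pairs to look at are once more C2 with N7 and O6 with C9. 74% into the stretch of the path in which the bonds change, the electronic energy at B3LYP-D3(BJ)/def2-SVP in the gas phase stands at 10.9 kcal/mol below the complex of the two partners; C2-N7 is 1.63 Å long (bond order 0.90), O6-C9 is 1.72 Å long (0.68). The point at 74% of that stretch is not the path's end: its energy stands 34.8 kcal/mol above the minimum at the product end of the path. Over the whole path the calculation arrives at a reaction energy in electronic energy between the minima at the two ends of the path at B3LYP-D3(BJ)/def2-SVP in the gas phase that comes to -45.7 kcal/mol.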